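On seeing `CCC[N:7](C)C.C[CH2:9][Cl:3]>>CCC[N+:7](C)(C)[CH2:9]C.[Cl-:3]`, the forecaster reasoned that N7 would attack C9 from the back and push chloride away. The step drawn here, read from left to right, is a Menshutkin reaction (an amine with an alkyl halide). Partner A is `CCC[N:7](C)C`, which bears N7, and partner B is `C[CH2:9][Cl:3]`, which bears Cl3 and C9. As drawn, N7 carries a propyl group and two methyl groups, while C9 carries a methyl group, two hydrogens and Cl3. N7-C9 forms and C9-Cl3 breaks, which leaves a cation with four carbon groups on N7, beside chloride.

The forecaster judged N7 to be reasonably nucleophilic and open to approach. It thought a primary carbon should offer the incoming amine an accessible site. Chloride was thought to be a moderate leaving group. The forecaster reasoned that charge must build up before the medium could stabilise it, so the carbon-chlorine bond would have to stretch considerably. One would then expect C9-Cl3 to stand well past its normal value at the transition state. The forecaster expected N7-C9 to be still long there, a partial bond stretched beyond a carbon-nitrogen single bond. The forecaster assumed that the polar medium would lower the cost of separating charge without removing it. It thought the methyl group on C9 would add to that cost. The forecaster reasoned from these features to one figure for the barrier above the complex of the two partners. The forecaster concluded from the stretched bond and the appreciable charge development that the transition state would be central.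

Turning to the computed molecules, the separate partners offer the HOMO of partner A at -5.7 eV at B3LYP-D3(BJ)/ma-def2-SVP (with p functions on hydrogen) and the LUMO of partner B at 0.1 eV at B3LYP-D3(BJ)/ma-def2-SVP (with p functions on hydrogen). The gap from the HOMO of partner B to the LUMO of partner A at B3LYP-D3(BJ)/ma-def2-SVP (with p functions on hydrogen), 8.6 eV, is larger than the gap from the HOMO of partner A to the LUMO of partner B at B3LYP-D3(BJ)/ma-def2-SVP (with p functions on hydrogen), 5.8 eV. The path between reactants and products passes over a saddle point with a single imaginary frequency of 417i cm-1, and the path has a single stage. The geometry comes next, bond by bond. For the bond that breaks, the optimised structures have C9-Cl3 measuring 1.85 Å at the reactant end of the path and C9-Cl3 measuring 2.30 Å at the transition state. The forecast of 2.45 Å for C9-Cl3 was 0.15 Å too long, which counts as a hit. For the bond that forms, the calculation has N7-C9 measuring 1.53 Å at the product end of the path and N7-C9 measuring 2.34 Å at the transition state. The forecast of 2.10 Å for N7-C9 was 0.24 Å too short.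

The next question is how far bonding and charge have moved. By bond order is meant the Wiberg bond order in the IAO basis, by charge the IAO charge, at B3LYP-D3(BJ)/ma-def2-SVP (with p functions on hydrogen). The saddle point carries a bond order of 0.27 for N7-C9 at the transition state and a bond order of 0.50 for C9-Cl3. On the atoms, the calculation sets N7 with a charge of -0.25 e at the reactant end of the path beside N7 with a charge of -0.16 e at the transition state. Likewise it sets Cl3 with a charge of -0.21 e at the reactant end of the path beside Cl3 with a charge of -0.61 e at the transition state. Between the two molecules, partner A has given up 0.23 e of charge at the transition state, and partner B has taken up 0.23 e of charge at the transition state. Counted over the path, N7-C9 has made 29% of its change in bond order at the transition state, and C9-Cl3 has made 47% of its change in bond order. On average the two forming and breaking bonds stand at 38% of their change in bond order, and the calculation assigns a synchronicity of 0.76 at the transition state. As for the look of the transition state, the blind forecast that the transition state would be central does not hold: this is an early transition state.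

That leaves the energies. What follows is electronic energy at ωB97M-V/def2-TZVP on geometries from B3LYP-D3(BJ)/ma-def2-SVP (with p functions on hydrogen) in a conductor-like polarizable continuum model of acetonitrile wherever nothing else is named, with each barrier counted from the complex of the two partners; the geometries were optimised in that medium too. Over the whole step the calculation reports a reaction energy in electronic energy between the minima at the two ends of the path at ωB97M-V/def2-TZVP//B3LYP-D3(BJ)/ma-def2-SVP (with p functions on hydrogen) in a conductor-like polarizable continuum model of acetonitrile that comes to -24.3 kcal/mol. For the medium, going from the gas phase to a conductor-like polarizable continuum model of acetonitrile at B3LYP-D3(BJ)/ma-def2-SVP (with p functions on hydrogen), both on the geometries optimised in a conductor-like polarizable continuum model of acetonitrile, in electronic energy, lowers the barrier, counted from the separated molecules, by 8.5 kcal/mol. Across the functionals, the barrier in electronic energy above the complex of the two partners in a conductor-like polarizable continuum model of acetonitrile, always with the saddle point and the minima on both sides as optimised at B3LYP-D3(BJ)/ma-def2-SVP (with p functions on hydrogen), comes to 9.5 kcal/mol at B3LYP-D3(BJ)/ma-def2-SVP (with p functions on hydrogen), 11.7 kcal/mol at B3LYP-D3(BJ)/def2-TZVP, 16.3 kcal/mol at M06-2X/def2-TZVP, 16.6 kcal/mol at ωB97X-D/def2-TZVP and 16.1 kcal/mol at ωB97M-V/def2-TZVP. The blind forecast of 24.0 kcal/mol for the barrier in electronic energy above the complex of the two partners at ωB97M-V/def2-TZVP//B3LYP-D3(BJ)/ma-def2-SVP (with p functions on hydrogen) in a conductor-like polarizable continuum model of acetonitrile was 7.9 kcal/mol too high.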